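`Cl/[CH:6]=[CH:8]/[CH:1]=[CH2:5].Fc1cccc(C[CH:9]=[O:4])c1`

We need two new bonds, C6-C9 and C5-O4, and we draw them on one member of the family: `Cl/[CH:6]=[CH:8]/[CH:1]=[CH2:5].Fc1cccc(C[CH:9]=[O:4])c1>>Fc1cccc(C[C@H:9]2[C@@H:6](Cl)[CH:8]=[CH:1][CH2:5][O:4]2)c1`. C6-C9 forms between the chlorine-bearing end of the diene and the aldehyde carbon, and C5-O4 forms between the methylene end of the diene and the aldehyde oxygen. Around the drawing, C9-O4 drops to a single bond, C6-C8 drops to a single bond, C1-C5 drops to a single bond, and C8-C1 rises to a double bond. Walking round the drawn product, we pass O4, C5, C1, C8, C6 and C9, and we are back at O4. That is a ring of six atoms, with the chlorine still on C6.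

Every member brings the same diene, `C=C/C=C/Cl`, and every member has an aldehyde whose C9 carries a methylene carbon. What varies stands on that methylene, with one carbon between it and C9. At the transition state of every member the reacting atoms form a ring of six atoms.

Let us sort the nine by what is drawn on the methylene. Five members carry a halogenated benzene ring: 3-fluorophenyl, `O=CCc1cccc(F)c1`, then 4-fluorophenyl, 3,5-difluorophenyl and 4-bromophenyl, and pentafluorophenyl, `O=CCc1c(F)c(F)c(F)c(F)c1F`, where every free ring position bears fluorine. Two carry a ring with a nitrogen in it, 3-pyridyl and 4-pyridyl, `O=CCc1ccncc1`, and these two differ only in the place of that nitrogen. Two carry no ring at all: the fluoro member, `O=CCF`, has its fluorine directly on the methylene, and the dimethylcarbamoyl member, `CN(C)C(=O)CC=O`, has a carbonyl carbon there.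

How high is the climb, then, and how much can a group one carbon away from C9 change it? The level is ωB97M-V/def2-TZVP//B3LYP-D3(BJ)/def2-SVP in the gas phase, the energies are given in electronic energy and a barrier is counted from the separated molecules, unless something else is named. The members are compared by their endo transition states, and the exo ones are left out.

We start by setting the fluoro member beside the 3-fluorophenyl member: the barrier in electronic energy above the separated molecules at ωB97M-V/def2-TZVP//B3LYP-D3(BJ)/def2-SVP in the gas phase for the fluoro member, 24.8 kcal/mol, is higher than that for the 3-fluorophenyl member, 23.5 kcal/mol. Now the carbonyl-bearing member against a ring with two fluorines: the barrier in electronic energy above the separated molecules at ωB97M-V/def2-TZVP//B3LYP-D3(BJ)/def2-SVP in the gas phase for the dimethylcarbamoyl member, 25.4 kcal/mol, is higher than that for the 3,5-difluorophenyl member, 22.9 kcal/mol. Next we pair a nitrogen ring with a bromine ring, and the barrier in electronic energy above the separated molecules at ωB97M-V/def2-TZVP//B3LYP-D3(BJ)/def2-SVP in the gas phase for the 3-pyridyl member, 23.1 kcal/mol, and that for the 4-bromophenyl member, 23.0 kcal/mol, are about the same. Then two fluorinated rings go side by side, and the barrier in electronic energy above the separated molecules at ωB97M-V/def2-TZVP//B3LYP-D3(BJ)/def2-SVP in the gas phase for the 4-fluorophenyl member, 23.6 kcal/mol, and that for the pentafluorophenyl member, 24.1 kcal/mol, are about the same. That leaves the 4-pyridyl member, with a 23.1 kcal/mol barrier in electronic energy above the separated molecules at ωB97M-V/def2-TZVP//B3LYP-D3(BJ)/def2-SVP in the gas phase for the 4-pyridyl member. Across all the members we have a range of 2.5 kcal/mol between the lowest and the highest value of the barrier in electronic energy above the separated molecules at ωB97M-V/def2-TZVP//B3LYP-D3(BJ)/def2-SVP in the gas phase in the series.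

What else changes from member to member? We take one quantity at a time, and the reaction energy comes up next. The dimethylcarbamoyl member has a reaction energy of -30.5 kcal/mol in electronic energy between the separate, relaxed molecules of the two sides at ωB97M-V/def2-TZVP//B3LYP-D3(BJ)/def2-SVP in the gas phase for the dimethylcarbamoyl member. For the 3-fluorophenyl member the calculation finds a reaction energy of -29.2 kcal/mol in electronic energy between the separate, relaxed molecules of the two sides at ωB97M-V/def2-TZVP//B3LYP-D3(BJ)/def2-SVP in the gas phase for the 3-fluorophenyl member. The pentafluorophenyl member comes out with a reaction energy of -27.3 kcal/mol in electronic energy between the separate, relaxed molecules of the two sides at ωB97M-V/def2-TZVP//B3LYP-D3(BJ)/def2-SVP in the gas phase for the pentafluorophenyl member.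

Now a distance at the saddle point, the gap across which the carbon-carbon bond is closing. The optimised structures have C6-C9 measuring 2.06 Å at the transition state of the fluoro member, C6-C9 measuring 2.07 Å at the transition state of the pentafluorophenyl member and C6-C9 measuring 2.08 Å at the transition state of the 3-fluorophenyl member. Where along the path do these saddle points stand? The transition state is central in all nine members.

How far have the two new bonds come there, and how evenly? Before we count, the bond orders are of Wiberg's kind, in the IAO basis and the charges are IAO charges, at B3LYP-D3(BJ)/def2-SVP. For the ring with five fluorines, the two forming bonds have made 44% of their change in bond order on average at the transition state of the pentafluorophenyl member. Turning to the ring with one fluorine, the two forming bonds have made 42% of their change in bond order on average at the transition state of the 3-fluorophenyl member. The evenness of the change stands at a synchronicity of 0.94 at the transition state of the pentafluorophenyl member, and we put a synchronicity of 0.91 at the transition state of the 3-fluorophenyl member next to it.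

One atom remains on our board, the aldehyde carbon C9, and we compare two members there. The calculation places a charge of 0.15 e on C9 at the transition state of the fluoro member beside a charge of 0.17 e on C9 at the transition state of the 3-fluorophenyl member.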